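`COc1ccccc1[C:7]1=[CH:2][CH:9]=[CH:6][C@:8]1(C)[CH:4]=O>>COc1ccccc1[C:7]1=[C:8](C)[C@@H:6]([CH:4]=O)[CH:9]=[CH:2]1`

`C[C@@:8]1([CH:4]=O)[CH:6]=[CH:9][CH:2]=[C:7]1Cl>>C[C:8]1=[C:7](Cl)[CH:2]=[CH:9][C@H:6]1[CH:4]=O`

Taken from left to right as drawn, the one reaction is a [1,5]-sigmatropic shift of an acyl group around a cyclopentadiene ring and so is the other.

Both reactions share one skeleton: a five-membered carbon ring that bears a methyl group, a formyl group and one further group. On the left-hand side of each, C8 is a ring carbon with four bonds to carbon: it holds the methyl group and the formyl carbon C4, and its ring neighbours are C7 and C6. C6 there carries a hydrogen and is part of the ring diene. On the right-hand side, C4 stands on C6, which now has four single bonds, and C8 bears the methyl group alone.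

The same bonds change in the two reactions. The new bond is C4-C6, and C4-C8 breaks. Within the ring, C8-C7 rises to a double bond and C9-C2 rises to a double bond, while C6-C9 drops to a single bond and C2-C7 drops to a single bond.

The group that differs stands on C7. The 2-methoxyphenyl member has a benzene ring bound to C7 through one ring carbon, with a methoxy group on the neighbouring ring carbon; the chloro member has a chlorine atom there. On both sides of each reaction, this group is on an atom of the ring bonds C8-C7 and C2-C7, and next to C8, the atom that holds C4 on the left. C6 is bonded to C8, and the group on C7 is separated from C6 by that atom.

Structures are not part of the comparison: reactants and products are those optimised at B3LYP-D3(BJ)/def2-SVP for both levels; a difference of 1.0 kcal/mol or less is too close to call; above that, the lower reaction energy is the more negative or less positive one; what is compared throughout is the electronic reaction energy in the gas phase; one definition serves both members: right-hand side less left-hand side, taken between the reactant and the product, each at its lowest located minimum.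

At B3LYP/def2-SVP the 2-methoxyphenyl member shows a reaction energy of 0.7 kcal/mol, the chloro member one of -2.4 kcal/mol; the chloro member's reaction energy is the lower of the two, by 3.1 kcal/mol.

The 2-methoxyphenyl member has a reaction energy of 2.7 kcal/mol at B3LYP-D3(BJ)/def2-SVP, the chloro member one of -1.4 kcal/mol; the difference comes to 4.1 kcal/mol, and the lower value belongs to the chloro member.

The difference, the chloro member's reaction energy less the 2-methoxyphenyl member's, is what a formal exchange would cost or give: the chloro member's reaction forwards together with the 2-methoxyphenyl member's backwards.

The shifts from B3LYP/def2-SVP to B3LYP-D3(BJ)/def2-SVP are +2.0 kcal/mol (the 2-methoxyphenyl member) and +1.0 kcal/mol (the chloro member); with its sign, the difference is -3.1 kcal/mol before and -4.1 kcal/mol after the change, 1.0 kcal/mol apart.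

For this class the count runs over 155 pairs, which draw on 129 reactions: 0.3 kcal/mol is the median size of a difference's change, 0.9 kcal/mol that of a reaction energy's shift; in eight pairs out of ten the change is 0.8 kcal/mol or less; a lower member can be named at B3LYP/def2-SVP in 77 pairs: at B3LYP-D3(BJ)/def2-SVP the same member is lower in 66, the other in none, and the call is too close in 11; this pair is part of that count.

Given a further pair from this class, no correction is applied: the difference at B3LYP/def2-SVP is taken over at B3LYP-D3(BJ)/def2-SVP, and eight times out of ten that misses by 0.8 kcal/mol or less; in 66 of the 77 ranked pairs the lower member stays the same; one reaction energy alone shifts by 0.9 kcal/mol in the median, at least double the 0.3 kcal/mol of a difference; whether either level is right in itself, these counts do not say.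

Held against that rule, this pair's difference changes by 1.0 kcal/mol, outside the rule's 0.8 kcal/mol; at B3LYP/def2-SVP as at B3LYP-D3(BJ)/def2-SVP, the lower reaction energy belongs to the chloro member.

How often such an estimate holds was counted on some computed cases of the class; for further cases it may hold less often.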